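What can be read off the drawing before any number is asked for? The reactant `C[C:9](=O)[NH:5][C:2](N)=[O:1]` carries an acetyl group on N5: the carbonyl carbon C9 bears a methyl group and its own oxygen. N5 also holds one hydrogen and is joined to C2, the urea carbon. C2 bears an amino group and the oxygen O1. In the product `[H]/[N:5]=[C:2](\N)[O:1][C:9](C)=O` the acetyl group sits on O1, and N5 keeps its hydrogen. Four bonds are involved. C9-O1 forms. N5-C9 breaks. N5-C2 rises to a double bond. C2-O1 drops to a single bond. The atoms C9, N5, C2 and O1 close a ring of four atoms at the transition state.

What would one expect from this alone? The forecaster reasoned that nothing outside the molecule helps the shift, and it reasoned that the angles at the migrating carbon would be compressed in so small a ring. It therefore expected the barrier to be costly. The forecaster judged the product to be the poorer arrangement, so it expected the transition state to be late. The forecaster pictured O1 attacking the acetyl carbon, and it thought that nitrogen would leave only afterward. It also expected one passage, with no resting place on the way.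

Two things have to be fixed before any point of the path can be read. On the energies, the level is B3LYP-D3(BJ)/def2-SVP in the gas phase and the energies are given in electronic energy, unless something else is named; a barrier is counted from the minimum at the reactant end of the path. On the bonds, by bond order is meant the Wiberg bond order in the IAO basis.

Where do the acetyl carbon and its two partners stand on the climb? The calculation gives a point on the reactant side: at 49% of the stretch of the path in which the bonds change the electronic energy at B3LYP-D3(BJ)/def2-SVP in the gas phase is 39.9 kcal/mol above the minimum at the reactant end of the path, with C9-O1 at 1.92 Å (bond order 0.29), N5-C9 at 1.72 Å (0.65).

Where is the top? According to the calculation, the transition state comes at 59% of the stretch of the path in which the bonds change. How high is it? The calculation gives a barrier of 44.4 kcal/mol in electronic energy above the minimum at the reactant end of the path at B3LYP-D3(BJ)/def2-SVP in the gas phase. Does a second level tell another height? On the same geometries the calculation gives a barrier of 42.3 kcal/mol in electronic energy above the minimum at the reactant end of the path at ωB97M-V/def2-TZVP//B3LYP-D3(BJ)/def2-SVP in the gas phase. On the height, the blind forecast of 40.0 kcal/mol for the barrier in electronic energy above the minimum at the reactant end of the path at B3LYP-D3(BJ)/def2-SVP in the gas phase came out 4.4 kcal/mol too low.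

Is that top close to the product? On the position, the blind forecast that the transition state would be late does not hold: judged by how far the bond changes have come, the transition state is central.

The next thing to look at is the acetyl carbon beyond the top, again with its distances to oxygen and to nitrogen. There the calculation finds that at 74% of the stretch of the path in which the bonds change the electronic energy at B3LYP-D3(BJ)/def2-SVP in the gas phase is 37.5 kcal/mol above the minimum at the reactant end of the path, with C9-O1 at 1.54 Å (bond order 0.73), N5-C9 at 2.16 Å (0.14).

Does either bond have a marker of its own along the path? The calculation gives one for each: C9-O1 is half changed at 60% of the stretch of the path in which the bonds change, and N5-C9 is half changed at 54% of that stretch. On the sequence, the blind forecast that C9-O1 would change before N5-C9 along the path has the numbers leaning against it: they put N5-C9 ahead, though not by enough on every measure for a firm call.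

One question is left: is there any pause between the changes? On the shape of the path, the forecast that the path would run in one stage holds: along the path the bonds change in one stage.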